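In the drawing `COC[C@@H:4](C(C)C)[C:9](=O)[N:5]=[N+:8]=[N-:6]>>COC[C@@H:4](C(C)C)[N:5]=[C:9]=O.[N:8]#[N:6]`, the stereocentre C4 bears a hydrogen, a methoxymethyl group and an isopropyl group, and its fourth bond runs to the carbonyl carbon C9, which carries the azide chain N5, N8, N6. The step drawn here, read from left to right, is a Curtius rearrangement. On the left stands a single molecule, an acyl azide: C9 is double-bonded to oxygen and single-bonded to N5, N8 bears the formal positive charge and N6 the formal negative charge. On the right stand two molecules. One is an isocyanate, in which N5 is bonded to C4 and C9 has double bonds to N5 and to the oxygen, with no other neighbours. The other is dinitrogen, made of N8 and N6 alone. One bond is new, C4-N5. Two are gone, C4-C9 and N5-N8. C4 passes from C9 to N5, the atom that has lost its partner N8. C9-N5 rises to a double bond. N8-N6, drawn double in the azide, is a triple bond in dinitrogen. The formal charges of the azide chain are absent from both products. Each reaction energy is taken between the separate, relaxed molecules of the two sides; electronic energies in the gas phase are used throughout; the geometries come from B3LYP-D3(BJ)/def2-SVP and stay the same at both levels. The reaction energy of this step is -48.7 kcal/mol at B3LYP/def2-SVP, -45.5 kcal/mol at B3LYP-D3(BJ)/def2-SVP: a shift of +3.2 kcal/mol. For this class (224 counted steps), the shift has its median at +3.2 kcal/mol; +2.4 kcal/mol to +3.8 kcal/mol holds eight of ten; among those counted, this step lies inside that span. For a further step in this class, its reaction energy at B3LYP/def2-SVP plus 3.2 kcal/mol stands for the one at B3LYP-D3(BJ)/def2-SVP, usually to within 0.8 kcal/mol (how far that span reaches from its median); that margin is on the change of level alone. Worked on this step, -48.7 kcal/mol plus 3.2 kcal/mol makes -45.5 kcal/mol: the value at B3LYP-D3(BJ)/def2-SVP, to the tenth.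

How often such an estimate holds was counted on some computed cases of the class; for further cases it may hold less often.

With the geometries unchanged, a better level, ωB97M-V/def2-TZVP, gives this step a reaction energy of -54.4 kcal/mol.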